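`[N-:5]=[N+:9]=[O:6].CC(=O)O[CH:2]=[C:3](C)C`

Two new bonds have to be made: O6-C3 forms and N5-C2 forms. No bond of the drawn structures is cut through. The partners are `[N-:5]=[N+:9]=[O:6]`, a chain of three atoms whose ends are N5 and O6 with N9 between them, and the alkene `CC(=O)O[CH:2]=[C:3](C)C`. In the alkene, C2 bears the acetoxy group and one hydrogen, while C3 bears two methyl groups. The oxygen end of the chain goes to the dimethyl carbon and the nitrogen end to the acetoxy carbon. As this happens, C3-C2 drops to a single bond and O6-N9 drops to a single bond. The product is `CC(=O)O[C@@H:2]1[N:5]=[N:9][O:6][C:3]1(C)C`, a heterocycle in which N5 and N9 stay joined by a double bond. At the saddle point the reacting atoms C2, C3, O6, N9 and N5 form a ring of five atoms.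

The saddle point and the minima on both sides were optimised at B3LYP-D3(BJ)/def2-SVP; the other levels are single points on those structures. Three questions are open. How high is the barrier at the level of the geometries? What is the part of the dispersion term in that number? By how much does the number differ when another level is applied to the same structures?

A convention comes before any energy: unless something else is named, an energy here is an electronic energy at B3LYP-D3(BJ)/def2-SVP in the gas phase, and a barrier is counted from the separated molecules. For the dispersion term the calculation finds that at B3LYP-D3(BJ)/def2-SVP, in electronic energy, the D3(BJ) dispersion term lowers the barrier, counted from the separated molecules, by 5.7 kcal/mol. The remaining level keeps the dispersion term and the basis set: going from B3LYP-D3(BJ)/def2-SVP to PBE0-D3(BJ)/def2-SVP//B3LYP-D3(BJ)/def2-SVP, in electronic energy in the gas phase, moves the barrier, counted from the separated molecules, by 0.8 kcal/mol, which counts as about the same.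

Now the barriers themselves: keeping the structures of the saddle point and of the minima on both sides as B3LYP-D3(BJ)/def2-SVP gave them, the barrier in electronic energy above the separated molecules in the gas phase is 24.8 kcal/mol at B3LYP-D3(BJ)/def2-SVP, 30.5 kcal/mol at B3LYP/def2-SVP and 25.6 kcal/mol at PBE0-D3(BJ)/def2-SVP.

How does the ring compare in energy with the separated partners? At the level of the geometries the computed result is a reaction energy of -8.0 kcal/mol in electronic energy between the separate, relaxed molecules of the two sides at B3LYP-D3(BJ)/def2-SVP in the gas phase. The single points at the second level yield a reaction energy of -1.9 kcal/mol in electronic energy between the separate, relaxed molecules of the two sides at B3LYP/def2-SVP//B3LYP-D3(BJ)/def2-SVP in the gas phase. The last level gives a reaction energy of -12.4 kcal/mol in electronic energy between the separate, relaxed molecules of the two sides at PBE0-D3(BJ)/def2-SVP//B3LYP-D3(BJ)/def2-SVP in the gas phase.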